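A: The bonds to make and break stand in the drawing: `C[SiH2:7][CH2:9]/[CH:5]=[CH:6]/C(F)(F)F>>C[SiH2:7][C@@H:6](C(F)(F)F)[CH:5]=[CH2:9]`. Si7-C6 forms and Si7-C9 breaks, so the silicon moves from C9 across to C6.

B: And the carbons in between?

A: C5 sits in the middle, bonded to both ends. In the reactant it shares its double bond with C6; in the product it shares it with C9. C9-C5 rises to a double bond and C5-C6 drops to a single bond.

B: What stays put?

A: Si7 keeps its methyl group and its two hydrogens. C6 keeps the trifluoromethyl group and its hydrogen, and in the product it is drawn as a stereocentre. C9 starts as a methylene bonded to silicon and ends as a terminal methylene.

A: The step drawn here, read from left to right, is a 1,3-silyl shift of an allylsilane.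

B: Then several things are open. How high is the barrier for this shift? From where is it counted? How far does the number move with the method or the surroundings? And where does the step end?

A: Start with the convention: what follows is electronic energy at ωB97M-V/def2-TZVP on geometries from B3LYP-D3(BJ)/def2-SVP in the gas phase wherever nothing else is named, with each barrier counted from the reactant at its lowest located minimum. For this silyl shift the calculation has a barrier in electronic energy above the reactant at its lowest located minimum at ωB97M-V/def2-TZVP//B3LYP-D3(BJ)/def2-SVP in the gas phase that comes to 46.5 kcal/mol.

B: Is there a second starting point for the count?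

A: Yes, the minimum at the reactant end of the path is a starting point of its own. From there the silyl shift has a barrier in electronic energy above the minimum at the reactant end of the path at ωB97M-V/def2-TZVP//B3LYP-D3(BJ)/def2-SVP in the gas phase that comes to 45.9 kcal/mol.

B: Keep the structures and change the method. What comes out?

A: With the saddle point and the minima on both sides kept as optimised at B3LYP-D3(BJ)/def2-SVP, the barrier in electronic energy above the reactant at its lowest located minimum in the gas phase comes to 48.4 kcal/mol at B3LYP-D3(BJ)/def2-SVP, 48.9 kcal/mol at B3LYP/6-31G(d), 47.7 kcal/mol at B3LYP-D3(BJ)/6-31G(d), 46.3 kcal/mol at M06-2X/6-311+G(d,p) and 46.5 kcal/mol at ωB97M-V/def2-TZVP.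

B: How does each compare with the method that produced the geometries?

A: Take the smallest basis without the added correction: set against B3LYP-D3(BJ)/def2-SVP, B3LYP/6-31G(d)//B3LYP-D3(BJ)/def2-SVP moves the barrier, counted from the reactant at its lowest located minimum, by 0.5 kcal/mol, which counts as about the same, both in electronic energy in the gas phase. With the correction on that basis, set against B3LYP-D3(BJ)/def2-SVP, B3LYP-D3(BJ)/6-31G(d)//B3LYP-D3(BJ)/def2-SVP moves the barrier, counted from the reactant at its lowest located minimum, by 0.7 kcal/mol, which counts as about the same, both in electronic energy in the gas phase. For the third comparison, set against B3LYP-D3(BJ)/def2-SVP, M06-2X/6-311+G(d,p)//B3LYP-D3(BJ)/def2-SVP lowers the barrier, counted from the reactant at its lowest located minimum, by 2.1 kcal/mol, both in electronic energy in the gas phase.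

B: Now put a continuum around the molecule. How far does the barrier move?

A: Going from the gas phase to a conductor-like polarizable continuum model of acetonitrile at B3LYP-D3(BJ)/def2-SVP, in electronic energy, moves the barrier, counted from the reactant at its lowest located minimum, by 0.9 kcal/mol, which counts as about the same. Beside it, going from the gas phase to the SMD (solvation model based on density) continuum model of acetonitrile at B3LYP-D3(BJ)/def2-SVP, in electronic energy, moves the barrier, counted from the reactant at its lowest located minimum, by 0.8 kcal/mol, which counts as about the same.

B: And the second solvent?

A: Going from the gas phase to a conductor-like polarizable continuum model of toluene at B3LYP-D3(BJ)/def2-SVP, in electronic energy, moves the barrier, counted from the reactant at its lowest located minimum, by 0.5 kcal/mol, which counts as about the same. Alongside that, going from the gas phase to the SMD (solvation model based on density) continuum model of toluene at B3LYP-D3(BJ)/def2-SVP, in electronic energy, moves the barrier, counted from the reactant at its lowest located minimum, by 0.1 kcal/mol, which counts as about the same.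

B: Where does the step lead?

A: The step has a 0.4 kcal/mol reaction energy in electronic energy between the minima at the two ends of the path at B3LYP-D3(BJ)/def2-SVP in the gas phase. The path ends with a 0.5 kcal/mol reaction energy in electronic energy between the minima at the two ends of the path at ωB97M-V/def2-TZVP//B3LYP-D3(BJ)/def2-SVP in the gas phase.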